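`c1(OC[CH:1]=[CH2:8])[c:4]c(OC)c2Oc3ccccc3CCc2c1`

How close are C4 and C8 at the transition state, and how high is the barrier to joining them? The step as drawn: `c1(OC[CH:1]=[CH2:8])[c:4]c(OC)c2Oc3ccccc3CCc2c1>>[CH:1]1COc2[c:4]([CH2:8]1)c(OC)c1Oc3c(CCc1c2)cccc3`. The step is a closure of a six-membered ring by an aryl radical on an allyl group.

Reading the reactant: C4 is the ring carbon with the open valence. One of its ring neighbours bears the methoxy group. The other bears the allyl oxygen, and beyond that oxygen a methylene joins C1, which is double-bonded to the terminal carbon C8. In the product C4 and C8 are bonded, C1 carries the open valence, and the oxygen, the methylene, C1, C8, C4 and the ring carbon beside C4 make up the new ring. So C4 attaches at the terminal alkene carbon and C1 takes over the radical site. C8-C4 forms. C8-C1 becomes single.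

Two questions about the geometry, then. How far apart are C8 and C4 in the transition structure? And how far has the alkene bond moved from its length in the reactant? The saddle point shows C8-C4 measuring 2.35 Å in the transition state, and beside it C8-C1 at 1.34 Å at the saddle. Set against these stand C8-C1 at 1.32 Å at the path's reactant end, then C8-C1 at 1.48 Å at the end of the path and C8-C4 at 1.51 Å at the product end.

Now the energies. For these, gas-phase free energy (1 atm, 298 K, Grimme's treatment of low modes) is meant, counted from the minimum at the start of the path. A neural network potential named OrbMol v2 gave both energies and geometries. How high is the climb to this saddle point? The step has a barrier of 5.0 kcal/mol. And where does the step finish? The computation finds a reaction energy of -40.1 kcal/mol from the first minimum to the last. The path began from one starting conformer. The potential approximates ωB97M-V in def2-TZVPD.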